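What barrier does the step `CC(=O)[CH:4]=[N+:2]=[N-:7].C/[CH:9]=[CH:6]/C1OCCO1>>CC(=O)[C@@H:4]1[N:2]=[N:7][C@@H:6](C2OCCO2)[C@@H:9]1C` have at each of five levels of theory, and how far does each value lie from the one at the level of the geometry?

The ring in which the bonds change has five atoms at the saddle point: C4, N2, N7, C6 and C9. Two bonds form, C4-C9 and N7-C6. C4-N2 drops to a single bond, and C9-C6 drops to a single bond. C4 carries the carbonyl group, C9 a methyl group, and C6 the ring with two oxygen atoms. The reactant has a positive formal charge on N2 and a negative one on N7, and the product drawn on the right has neither. C4, C6 and C9 are stereocentres in that product. The step drawn here, read from left to right, is a 1,3-dipolar cycloaddition of a diazo compound to an alkene.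

The saddle point and the minima on both sides were optimised at B3LYP-D3(BJ)/def2-SVP in the gas phase. Each of the other levels is a single point on those geometries. Two questions are open. How high is the barrier at each level, and how far does each value stand from the value at the level of the geometry?

For the energies, what follows is electronic energy at B3LYP-D3(BJ)/def2-SVP in the gas phase, with each barrier counted from the separated molecules, wherever nothing else is named. The level of the geometry itself assigns the step a barrier of 13.8 kcal/mol at B3LYP-D3(BJ)/def2-SVP in the gas phase, in electronic energy, above the separated molecules. Now the same structures at the other levels, taken one by one. The step has a barrier of 21.9 kcal/mol at B3LYP/6-31G(d)//B3LYP-D3(BJ)/def2-SVP in the gas phase, in electronic energy, above the separated molecules. Next comes a barrier of 16.2 kcal/mol at PBE0-D3(BJ)/def2-TZVP//B3LYP-D3(BJ)/def2-SVP in the gas phase, in electronic energy, above the separated molecules. The calculation then assigns the step a barrier of 17.8 kcal/mol at ωB97M-V/def2-TZVP//B3LYP-D3(BJ)/def2-SVP in the gas phase, in electronic energy, above the separated molecules. The last of the levels gives a barrier of 17.8 kcal/mol at ωB97X-D/6-311+G(d,p)//B3LYP-D3(BJ)/def2-SVP in the gas phase, in electronic energy, above the separated molecules.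

Now the two ends of the step, reactants and product, in the same order of levels. The geometry's own level gives a reaction energy of -27.9 kcal/mol at B3LYP-D3(BJ)/def2-SVP in the gas phase, in electronic energy, between the separate, relaxed molecules of the two sides. The next entry is a reaction energy of -21.0 kcal/mol at B3LYP/6-31G(d)//B3LYP-D3(BJ)/def2-SVP in the gas phase, in electronic energy, between the separate, relaxed molecules of the two sides. After it stands a reaction energy of -30.7 kcal/mol at PBE0-D3(BJ)/def2-TZVP//B3LYP-D3(BJ)/def2-SVP in the gas phase, in electronic energy, between the separate, relaxed molecules of the two sides. The step then has a reaction energy of -33.2 kcal/mol at ωB97M-V/def2-TZVP//B3LYP-D3(BJ)/def2-SVP in the gas phase, in electronic energy, between the separate, relaxed molecules of the two sides. The series closes with a reaction energy of -33.0 kcal/mol at ωB97X-D/6-311+G(d,p)//B3LYP-D3(BJ)/def2-SVP in the gas phase, in electronic energy, between the separate, relaxed molecules of the two sides.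

That leaves the second question, the distance of each barrier from the value at the level of the geometry. Set against B3LYP-D3(BJ)/def2-SVP, B3LYP/6-31G(d)//B3LYP-D3(BJ)/def2-SVP raises the barrier, counted from the separated molecules, by 8.1 kcal/mol; both barriers are in electronic energy in the gas phase. For the next level in the order, set against B3LYP-D3(BJ)/def2-SVP, PBE0-D3(BJ)/def2-TZVP//B3LYP-D3(BJ)/def2-SVP raises the barrier, counted from the separated molecules, by 2.4 kcal/mol; both barriers are in electronic energy in the gas phase. Turning to the level after that, set against B3LYP-D3(BJ)/def2-SVP, ωB97M-V/def2-TZVP//B3LYP-D3(BJ)/def2-SVP raises the barrier, counted from the separated molecules, by 4.0 kcal/mol; both barriers are in electronic energy in the gas phase. For the remaining level, set against B3LYP-D3(BJ)/def2-SVP, ωB97X-D/6-311+G(d,p)//B3LYP-D3(BJ)/def2-SVP raises the barrier, counted from the separated molecules, by 4.0 kcal/mol; both barriers are in electronic energy in the gas phase.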